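How high is the barrier for losing carbon monoxide from this five-membered ketone, and what separates the route to the E-alkene from the route to the Z-alkene?

Start with the drawing, `C[C@H:1]1[C:6](=[O:9])[CH2:8][CH:3]=[C:5]1c1cc(F)cc(F)c1`. C1 carries a methyl group and one hydrogen, and it is bonded to the carbonyl carbon C6 and to C5. C5 carries the difluorophenyl ring and is double-bonded to C3. C6 holds O9 and is joined on its other side to the methylene carbon C8, and C8 is joined to C3. These five carbons make up the ring.

Next come the changes. C1-C6 and C8-C6 break, and C6 leaves with O9 as carbon monoxide. C1-C5 rises to a double bond, C3-C8 rises to a double bond, C6-O9 rises to a triple bond, and C5-C3 drops to a single bond. Both paths share this list of bonds. They go by different names: the E-alkene path runs from `C[C@H:1]1[C:6](=[O:9])[CH2:8][CH:3]=[C:5]1c1cc(F)cc(F)c1` to `[CH2:8]=[CH:3]/[C:5](=[CH:1]\C)c1cc(F)cc(F)c1`, and the Z-alkene path runs from `C[C@@H:1]1[C:6](=[O:9])[CH2:8][CH:3]=[C:5]1c1cc(F)cc(F)c1`, with C1 drawn in the opposite sense, to `C=C/C(=C/C)c1cc(F)cc(F)c1`. The two drawings of the ketone are mirror images, and either enantiomer can take either path.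

What would one expect from these structures alone? The forecaster reasoned that the two paths would differ in the way the methyl group swings. The forecaster expected that an inward swing would lead to the E-alkene and carry the methyl group across a hydrogen of C8 and the departing carbon. An outward swing would lead to the Z-alkene and put the methyl group in open space beside the aryl ring. The forecaster thought that the aryl ring could twist to ease any contact there. The forecaster expected that the Z-alkene path would have the lower barrier and that a measurable gap would separate the two paths.

Now for the energies: what follows is electronic energy at ωB97M-V/def2-TZVP on geometries from B3LYP-D3(BJ)/def2-SVP in the gas phase wherever nothing else is named, with each barrier counted from the reactant at its lowest located minimum. On the ordering of the two paths: the blind forecast that the Z-alkene path would have the lower barrier holds: the barrier in electronic energy above the reactant at its lowest located minimum at ωB97M-V/def2-TZVP//B3LYP-D3(BJ)/def2-SVP in the gas phase on the Z-alkene path, 55.6 kcal/mol, is lower than that on the E-alkene path, 59.6 kcal/mol. The blind forecast of 2.5 kcal/mol for the gap by which the Z-alkene path would lie below the other, both barriers taken in electronic energy above the reactant at its lowest located minimum at ωB97M-V/def2-TZVP//B3LYP-D3(BJ)/def2-SVP in the gas phase, came out 1.5 kcal/mol too small, which counts as a hit. The Z-alkene path is favoured over the E-alkene path, of the paths computed. Written as one gap, the barrier in electronic energy above the reactant at its lowest located minimum at ωB97M-V/def2-TZVP//B3LYP-D3(BJ)/def2-SVP in the gas phase of the Z-alkene path lies 4.0 kcal/mol below that of the E-alkene path. Each path ends in its alkene and carbon monoxide, and the reaction energy in electronic energy between the separate, relaxed molecules of the two sides at ωB97M-V/def2-TZVP//B3LYP-D3(BJ)/def2-SVP in the gas phase on the Z-alkene path, 25.1 kcal/mol, is lower than that on the E-alkene path, 26.4 kcal/mol.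

What does each path look like at its transition state? The bonds need a yardstick here: bond orders are Wiberg bond orders in the IAO basis, at B3LYP-D3(BJ)/def2-SVP.

Take the E-alkene path. Its saddle point has lengths of 2.00 Å for C1-C6 and 2.29 Å for C8-C6 at the E-alkene transition state. Read through the bond orders, C1-C6 has covered 52% of the way to its product bond order, and C8-C6 has covered 67% of the way to its product bond order. At the E-alkene transition state, C1-C6 is less advanced than C8-C6.

Now take the Z-alkene path. Its saddle point has lengths of 2.11 Å for C1-C6 and 2.13 Å for C8-C6 at the Z-alkene transition state. Again through the bond orders, C1-C6 has covered 57% of the way to its product bond order, and C8-C6 has covered 59% of the way to its product bond order. C8-C6 and C1-C6 are about equally far along at the Z-alkene transition state.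

As for the place of these saddle points along the way from reactant to products, the transition state is central in both paths.

Now set the two structures side by side, one bond at a time. For the bond from C6 to the methylene carbon, C8-C6 at the Z-alkene transition state, 2.13 Å, is shorter than that bond at the E-alkene transition state, 2.29 Å, and the share of its change in bond order that C8-C6 has made at the E-alkene transition state, 67%, is larger than that at the Z-alkene transition state, 59%. For the bond from C6 to the methyl-bearing carbon, C1-C6 at the E-alkene transition state, 2.00 Å, is shorter than that bond at the Z-alkene transition state, 2.11 Å.

Does the barrier go along with the C1-C6 distance at the transition state?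

In this pair the lower barrier in electronic energy above the reactant at its lowest located minimum at ωB97M-V/def2-TZVP//B3LYP-D3(BJ)/def2-SVP in the gas phase goes with the longer C1-C6 distance at the transition state.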